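What correction separates the two kinds of reaction energy for a step like the one below, and what margin do I keep on the next step?

Let us look at the drawing and at the groups on its reacting atoms: `C[Si](C)(C)[C:6]1=[CH:5][CH2:3][C:9](=O)[O:2][C@@H:1]1C>>C[Si](C)(C)/[C:6](=[CH:1]/C)[CH:5]=[CH2:3].O=[C:9]=[O:2]`.

As drawn, from left to right, this step is a retro-hetero-Diels-Alder loss of carbon dioxide from a 3,6-dihydro-2-pyranone to a diene.

On the left stands one molecule, a six-membered cyclic ester. On the right stand two: an open-chain diene bearing a trimethylsilyl group, and carbon dioxide. In the ester, C1 is a stereocentre bonded to the ring oxygen O2, and it carries a methyl group and one hydrogen. Next to C1 stands C6, the alkene carbon that bears the trimethylsilyl group, with its double bond running to C5. C3 is a methylene group lying between C5 and the carbonyl carbon C9.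

Two bonds break: C3-C9 and C1-O2. Nothing on the right joins two atoms that were unbonded on the left; the new bonding lies between atoms already joined. C9 and O2 depart with the carbonyl oxygen as carbon dioxide, and O2-C9 rises to a double bond. In the remaining carbon chain, C3-C5 rises to a double bond, C6-C1 rises to a double bond, and C5-C6 drops to a single bond. C3 is now the methylene end of the diene, and C1 is an alkene carbon, its stereocentre gone. Across C6-C1 the product is drawn with the trimethylsilyl and methyl groups trans.

Geometries, harmonic frequencies and energies are all computed at B3LYP-D3(BJ)/def2-SVP in the gas phase; in this class one molecule becomes two; for both reaction energies the reactant side's energy is taken off the product side's: a difference between the separate, relaxed molecules of the two sides; each species counts as an ideal gas at 1 atm, 298.15 K.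

This step's reaction energy: 8.0 kcal/mol in electronic energy, -7.7 kcal/mol in free energy; the correction is -15.7 kcal/mol.

-13.1 kcal/mol is the entropy term by itself: splitting one molecule into two trades vibration for translation and rotation; beside the entropy term stands -2.6 kcal/mol of zero-point energy and thermal enthalpy.

Leaving the class aside and counting all 8,144 computed steps in which one molecule becomes two, none larger than 24 non-hydrogen atoms, -15.1 kcal/mol is the median correction, and from -17.1 kcal/mol to -13.3 kcal/mol lie four in five; where no class is known, take 15.1 kcal/mol off the electronic reaction energy and keep a margin of 2.0 kcal/mol. The margin is too narrow for some kinds of splitting, though, which take off about 18 kcal/mol.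

For the 492 steps counted in this class alone the correction has a median of -14.5 kcal/mol and spans -15.2 kcal/mol to -13.7 kcal/mol in four cases of five; this step lies under that range.

For a further step of the class: take 14.5 kcal/mol off its electronic reaction energy to obtain the one in free energy; margin 0.8 kcal/mol, that range's farthest reach from its median; the margins told here describe the correction's spread, not the reaction energy's accuracy.

Worked on this step, the rule by the count of molecules gives -7.1 kcal/mol; computed: -7.7 kcal/mol; 0.6 kcal/mol apart, inside the count's margin of 2.0 kcal/mol.

The class's rule, worked likewise: 8.0 kcal/mol less 14.5 kcal/mol gives -6.5 kcal/mol, 1.2 kcal/mol from the computed -7.7 kcal/mol, outside the class's margin of 0.8 kcal/mol; the nearer estimate is the coarser one.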